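How high is the barrier in `Brc1ccc([CH:8]=[CH2:4])cc1.C[C:1](=[O:2])[O:6][OH:3]>>Brc1ccc([C@H:8]2[CH2:4][O:3]2)cc1.C[C:1]([OH:2])=[O:6]`, and what does its transition state look like?

On first sight of these structures, the forecaster reasoned that O3 would pass to both carbons of the vinyl group in one transition state. The forecaster argued that the aryl ring on C8 would stabilise positive charge at that carbon, and that O3 should stand closer to the terminal carbon C4. It expected that bond to be well short of its final length at the transition state. The forecaster reasoned that the weak oxygen-oxygen bond would make O3 ready for the alkene, and that this should keep the barrier from the reactant complex down. The forecaster expected H3 to stay on O3 at the transition state. It reasoned that the transfer to O2 would come mostly later, so the O3-H3 distance should stay close to that of a normal hydroxyl bond. The forecaster concluded that the transition state would be early, with the carbon-oxygen bonds still long and the proton hardly moved.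

Now let us read the drawing with care, and then take the calculation one question at a time. As drawn, from left to right, this step is an epoxidation of an alkene by a peracid (the Prilezhaev reaction). Partner A is `[CH2:4]=[CH:8]c1ccc(Br)cc1`, which bears C4 and C8, and partner B is `C[C:1](=[O:2])[O:6][OH:3]`, which bears C1, O2, O3, O6 and H3. C8 bears the ring with the bromine, and C4 is the terminal carbon. O3 is joined to O6 and H3, and O6 is joined to C1, which also carries the carbonyl oxygen O2. The bonds C4-O3, C8-O3 and H3-O2 form, while O3-H3 and O3-O6 break. So O3 gives up both of its old neighbours and ends in a ring with C4 and C8. H3 ends on O2, and O6 stays on C1. In the product, C4-C8 drops to a single bond, C1-O2 drops to a single bond, and O6-C1 rises to a double bond. The ring with its bromine and the methyl group on C1 keep all their bonds through the step.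

The computed path shows a saddle point with a single imaginary frequency of 467i cm-1, and the path has a single stage. Begin with the contact between O3 and the terminal carbon. The optimised structure has C4-O3 at 1.90 Å at the transition state, and the path ends with C4-O3 at 1.43 Å at the product end of the path. The blind forecast of 2.05 Å for C4-O3 at the transition state came out 0.15 Å too long, which counts as a hit.

Now the proton on O3. The path opens with O3-H3 at 0.99 Å at the reactant end of the path and arrives at O3-H3 at 1.01 Å at the transition state. The forecast of 1.03 Å for O3-H3 came out 0.02 Å too long, which counts as a hit.

The remaining bonds on our list stand, at the saddle point, with C8-O3 at 2.33 Å, H3-O2 at 1.65 Å and O3-O6 at 1.83 Å.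

How far have all these bonds come? By bond order is meant the Wiberg bond order in the IAO basis, by charge the IAO charge, at B3LYP-D3(BJ)/def2-SVP. The transition state carries a C4-C8 bond order of 1.47 at the transition state, an O6-C1 bond order of 1.31 and a C1-O2 bond order of 1.60. For the two bonds from O3 to the carbons, C4-O3 has made 44% of its change in bond order, and C8-O3 has made 20% of its change in bond order. O3-O6 has made 48% of its change in bond order. For the two bonds to H3, H3-O2 has made 11% of its change in bond order, and O3-H3 has made 9% of its change in bond order. The several forming and breaking bonds have made 26% of their change in bond order on average. The blind forecast that the transition state would be early holds: the transition state is early.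

You can also follow the sequence bond by bond. Along the path C4-O3 changes before C8-O3, and along the path H3-O2 and O3-H3 change together.

The partners exchange charge on the way to this point: partner A has given up 0.31 e of charge at the transition state, and partner B has taken up 0.31 e of charge at the transition state.

Now the energies. The level is ωB97M-V/def2-TZVP//B3LYP-D3(BJ)/def2-SVP in the gas phase, the energies are given in electronic energy and a barrier is counted from the complex of the two partners, unless something else is named. Start with the frontier orbitals of the two partners: the gap from the HOMO of partner A to the LUMO of partner B at B3LYP-D3(BJ)/def2-SVP, 5.9 eV, is smaller than the gap from the HOMO of partner B to the LUMO of partner A at B3LYP-D3(BJ)/def2-SVP, 6.4 eV. Turn next to how the partners share the cost of reaching the saddle point, which splits into distortion and interaction: the 2.5 kcal/mol of electronic energy to distort partner A, the 25.5 kcal/mol of electronic energy to distort partner B and the electronic interaction energy of -15.4 kcal/mol between them add up to the barrier of 12.6 kcal/mol in electronic energy above the separated molecules at B3LYP-D3(BJ)/def2-SVP in the gas phase.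

For the step as a whole, the calculation finds a reaction energy of -52.6 kcal/mol between the minima at the two ends of the path, in electronic energy at ωB97M-V/def2-TZVP//B3LYP-D3(BJ)/def2-SVP in the gas phase. That leaves the height you asked about, and the computed answer is a barrier of 31.9 kcal/mol above the complex of the two partners, in electronic energy at ωB97M-V/def2-TZVP//B3LYP-D3(BJ)/def2-SVP in the gas phase. The blind forecast of 16.0 kcal/mol for the barrier in electronic energy above the complex of the two partners at ωB97M-V/def2-TZVP//B3LYP-D3(BJ)/def2-SVP in the gas phase came out 15.9 kcal/mol too low.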